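As drawn, `[C-:1]#[N+:7][CH2:2]CC1CCCC1` and `[C-:1]#[N+:7][CH2:2]COCC` share the same reacting end: a methylene carbon, C2, is bound to N7 of the isocyano group, and C1 is the terminal carbon of that group. In the same step, C2-C1 forms and C2-N7 breaks, and each isocyanide becomes a nitrile. Next to C2 stands a second methylene carbon in both molecules. That carbon bears a ring of five carbon atoms in the cyclopentyl member and the oxygen of the ethoxy group in the other member. The one change therefore sits further off: it lies not on an atom that gains or loses a bond but on an atom next to one, and the first atom of the varied group is two bonds from C2.

From the structures, a group this far out should matter little. The forecaster reasoned that the cyclopentyl ring would have no polar effect. It expected the ether oxygen to pull inductively on an electron-poor migrating carbon at the transition state. That pull should add a small penalty to the ethoxy barrier. The forecaster expected the cyclopentyl member to have the lower barrier, with a gap that would stay small.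

Barriers are counted from the reactant at its lowest located minimum; unless something else is named they are given in electronic energy, in the gas phase, at ωB97M-V/def2-TZVP//B3LYP-D3(BJ)/def2-SVP. On the order of the two members, the blind forecast that the cyclopentyl member would have the lower barrier holds: the barrier in electronic energy above the reactant at its lowest located minimum at ωB97M-V/def2-TZVP//B3LYP-D3(BJ)/def2-SVP in the gas phase for the ethoxy member, 39.4 kcal/mol, is higher than that for the cyclopentyl member, 37.6 kcal/mol. The blind forecast of 1.5 kcal/mol for the gap by which the cyclopentyl member would lie below the other, both barriers taken in electronic energy above the reactant at its lowest located minimum at ωB97M-V/def2-TZVP//B3LYP-D3(BJ)/def2-SVP in the gas phase, came out 0.3 kcal/mol too small, which counts as a hit. Going from the cyclopentyl ring to the ethoxy group, the barrier in electronic energy above the reactant at its lowest located minimum at ωB97M-V/def2-TZVP//B3LYP-D3(BJ)/def2-SVP in the gas phase of the ethoxy member lies 1.8 kcal/mol above that of the cyclopentyl member.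

The two transition states come next; bond orders are Wiberg bond orders in the IAO basis, at B3LYP-D3(BJ)/def2-SVP. Both bonds that change meet at C2. For each bond, the questions are how long it is at the transition state and what share of its change in bond order it has made. The two members are about the same in the C2-C1 distance, the C2-N7 distance, the share of its change in bond order that C2-C1 has made and the share of its change in bond order that C2-N7 has made, all at the transition state. On the position of the saddle point along the path, the transition state is central in both members.

The products are `N#CCCC1CCCC1` and `CCOCCC#N`. For the energy of the whole step, the reaction energy in electronic energy between the separate, relaxed molecules of the two sides at ωB97M-V/def2-TZVP//B3LYP-D3(BJ)/def2-SVP in the gas phase for the cyclopentyl member, -20.5 kcal/mol, and that for the ethoxy member, -21.0 kcal/mol, are about the same. A second pair of barriers stands beside the first: the barrier in electronic energy above the reactant at its lowest located minimum at B3LYP-D3(BJ)/def2-SVP in the gas phase for the cyclopentyl member, 43.1 kcal/mol, is lower than that for the ethoxy member, 44.6 kcal/mol.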